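`COC[C@@H:2]1[C:6](=O)[C:8](C)=[C:4]1C`

C2 carries a methoxymethyl group and one hydrogen, and it is a stereocentre. C4 and C8 each carry a methyl group, and C6 carries the carbonyl oxygen. The reaction as drawn is `COC[C@@H:2]1[C:6](=O)[C:8](C)=[C:4]1C>>COC/[CH:2]=[C:4](\C)[C:8](C)=[C:6]=O`.

How are these carbons joined in the reactant? C2 is bonded to C4 and to C6, C6 is bonded to C8, and C8 is bonded to C4, so a ring of four carbons closes. C8 and C4 share the double bond of the ring, C6 is a carbonyl carbon inside the ring, and C2 is the one saturated ring carbon. The reactant is a cyclobutenone.

Which bond is lost? The product is an open chain, and C2 and C6 stand at a distance of several bonds along it. C6-C2 breaks, and no new bond forms anywhere in the step. The atoms on the two sides are the same, so reactant and product are isomers.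

What becomes of the other three ring bonds? C4-C2 rises to a double bond, which places the methoxymethyl group and the hydrogen of C2 on an alkene carbon. As drawn, the methoxymethyl group stands on the same side of that double bond as the methyl group of C4. C6-C8 rises to a double bond, and C6 now stands between C8 and the oxygen with a double bond to each. The chain therefore ends in a ketene. C8-C4 drops to a single bond, and this bond links the alkene to the ketene. The methoxy group and both methyl groups stay outside the changing bonds.

How high is the barrier to this ring opening? No structure was relaxed in a solvent: each number there rests on single points at the gas-phase geometries and is set against the gas phase; energies are electronic, at B3LYP-D3(BJ)/def2-SVP, the barrier counted from the minimum at the reactant end of the path; 0.5 kcal/mol or less counts as about the same. The calculation gives the ring opening a barrier of 28.2 kcal/mol in the gas phase.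

With the conductor-like model, acetonitrile raises the barrier by 1.1 kcal/mol; toluene raises it by 0.6 kcal/mol. With SMD, acetonitrile raises the barrier by 1.5 kcal/mol; toluene raises it by 1.0 kcal/mol. Which of the two continuum models is used, the conductor-like one or SMD, moves the barrier by no more than 0.5 kcal/mol for either solvent.

The charges are IAO charges. The labelled atoms are the ring carbons C2, C4, C6 and C8 of the reactant: C6-C2 breaks, C6-C8 and C4-C2 rise to double bonds, and C8-C4 drops to a single bond. At the transition state the labelled atoms bear 0.17 e more charge, signs aside, than at the reactant end of the path. Take 100 steps computed alike whose labelled atoms bear over 0.10 e more charge, signs aside, at the transition state: acetonitrile in the conductor-like model lowers the barrier in 64 of them, leaves it about the same in 20 and raises it in 16; this step is among the 16 with the higher barrier; in SMD acetonitrile raises this step's barrier.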